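Two bonds have to be made here, and you can read them straight off the drawn step: `CC(C)/[CH:3]=[S+:7]/[O-:8].CS/[CH:1]=[CH:2]/C>>CS[C@@H:1]1[C@H:3](C(C)C)[S:7][O:8][C@H:2]1C`. C3-C1 forms between the sulfine carbon that bears the isopropyl group and the alkene carbon that bears the methylthio group. O8-C2 forms between the sulfine oxygen and the alkene carbon that bears the methyl group. What happens to the double bonds? C1-C2 drops to a single bond, and C3-S7 drops to a single bond. Now walk round the product ring: C1, C3, S7, O8 and C2, five atoms in all.

The step drawn here, read from left to right, is a 1,3-dipolar cycloaddition of a sulfine (a thiocarbonyl oxide) to an alkene. This sulfine has two forms, and this step starts from the one with the larger group on carbon across from the oxygen; its barrier and reaction energy count from that form alone.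

The transition state carries the label exo, and its reacting atoms form a ring of five atoms. Endo and exo go by the alkene's methyl group here, and not by its thioether group. Now three questions for you. How high is the barrier of this step? In which kind of energy do you quote it? And from which point do you count it?

Let us fix the convention. The level is ωB97M-V/def2-TZVP//B3LYP-D3(BJ)/def2-SVP in the gas phase, the energies are given in electronic energy and a barrier is counted from the separated molecules, unless something else is named. Counted that way, this step has a barrier that comes to 20.3 kcal/mol in electronic energy above the separated molecules at ωB97M-V/def2-TZVP//B3LYP-D3(BJ)/def2-SVP in the gas phase.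

What about zero-point energy? Taken in, it brings you to a barrier that comes to 21.6 kcal/mol in electronic energy with zero-point energy above the separated molecules at ωB97M-V/def2-TZVP//B3LYP-D3(BJ)/def2-SVP in the gas phase. And enthalpy? Here you read a barrier that comes to 21.0 kcal/mol in enthalpy above the separated molecules at ωB97M-V/def2-TZVP//B3LYP-D3(BJ)/def2-SVP in the gas phase. Free energy in the harmonic treatment comes next, and this step shows a barrier that comes to 34.9 kcal/mol in free energy (harmonic, 1 atm) above the separated molecules at ωB97M-V/def2-TZVP//B3LYP-D3(BJ)/def2-SVP in the gas phase.

Now the soft vibrations. The treatment of low modes after Grimme gives each vibration an entropy between that of a harmonic oscillator and that of a free rotor, closer to the rotor the softer the vibration, while zero-point energy and enthalpy stay harmonic. With that treatment you arrive at a barrier that comes to 35.7 kcal/mol in free energy (low modes after Grimme, 1 atm) above the separated molecules at ωB97M-V/def2-TZVP//B3LYP-D3(BJ)/def2-SVP in the gas phase.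

What about the standard state? The harmonic treatment on the molar state gives a barrier that comes to 33.0 kcal/mol in free energy (harmonic, 1 M) above the separated molecules at ωB97M-V/def2-TZVP//B3LYP-D3(BJ)/def2-SVP in the gas phase. The treatment of low modes on the molar state gives a barrier that comes to 33.8 kcal/mol in free energy (low modes after Grimme, 1 M) above the separated molecules at ωB97M-V/def2-TZVP//B3LYP-D3(BJ)/def2-SVP in the gas phase.

Every count so far began at the separated molecules. Where else can a count begin? The two partners also form a complex, the minimum at the reactant end of the path. From that complex you get a barrier that comes to 25.8 kcal/mol in electronic energy above the complex of the two partners at ωB97M-V/def2-TZVP//B3LYP-D3(BJ)/def2-SVP in the gas phase. In free energy the same starting point carries a barrier that comes to 28.8 kcal/mol in free energy (harmonic, 1 atm) above the complex of the two partners at ωB97M-V/def2-TZVP//B3LYP-D3(BJ)/def2-SVP in the gas phase.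

Where does the step lead? The step has a reaction energy that comes to -24.7 kcal/mol in electronic energy between the minima at the two ends of the path at ωB97M-V/def2-TZVP//B3LYP-D3(BJ)/def2-SVP in the gas phase. The same path carries a reaction energy that comes to -28.4 kcal/mol in electronic energy between the minima at the two ends of the path at B3LYP-D3(BJ)/def2-SVP in the gas phase.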